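Let us start with the bonds that have to be made and broken in `COC(=O)[C:5](/[CH:3]=[CH:7]/OC(F)(F)F)=[N+:4]=[N-:6]>>COC(=O)[C:5]1=[CH:3][C@H:7](OC(F)(F)F)[N:6]=[N:4]1`. There is one bond to make, C7-N6, and as drawn there is no bond to break outright. N6 is the terminal nitrogen of the diazo group and carries the formal negative charge; C7 is the end carbon of the vinyl unit and carries a hydrogen and the trifluoromethoxy group. The other changes are changes of order. C7-C3 and C5-N4 each drop to a single bond, and C3-C5 rises to a double bond. N4-N6 is drawn as a double bond on both sides of the arrow, with a formal positive charge on N4 on the left and both nitrogens uncharged on the right. We keep that bond on the board and give it no arrow of our own.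

Now let us trace the chain on the left: C7, C3, C5, N4, N6. That is five atoms in a row, with the ester group on C5. The ends of the chain are C7 and N6, so joining them closes a ring. The ring on the right of the arrow has five members, three of them carbon and two of them nitrogen. C5 keeps its ester group and C3 its hydrogen, and in the drawn product C7 is a stereocentre.

As drawn, from left to right, this step is a 1,5-electrocyclisation of a vinyldiazo compound to a 3H-pyrazole.

That leaves us three things to ask at the board. How high is the pass between the two ends? Where does its top lie, measured along the stretch in which the bonds change? And in how many stages do the bonds change?

To walk the path we need a common currency: energies are given in electronic energy at B3LYP-D3(BJ)/def2-SVP in the gas phase, unless something else is named, and a barrier is counted from the minimum at the reactant end of the path. For the bonds, the bond orders are of Wiberg's kind, in the IAO basis.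

The bond to watch on our walk is the new one. We stop on the climb and look at the gap between C7 and N6: at 26% of the stretch of the path in which the bonds change the electronic energy at B3LYP-D3(BJ)/def2-SVP in the gas phase is 27.5 kcal/mol above the minimum at the reactant end of the path, with C7-N6 at 2.31 Å (bond order 0.26).

Now we move along to the top of the pass. The transition state lies at 41% of the stretch of the path in which the bonds change, and judged by how far the bond changes have come, the transition state is central. At the saddle point, at 41% of the stretch of the path in which the bonds change the electronic energy at B3LYP-D3(BJ)/def2-SVP in the gas phase is 29.5 kcal/mol above the minimum at the reactant end of the path, with C7-N6 at 2.15 Å (bond order 0.44).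

How high, then, is the pass? The step has a barrier in electronic energy above the minimum at the reactant end of the path at B3LYP-D3(BJ)/def2-SVP in the gas phase that comes to 29.5 kcal/mol, and right beside it stands a barrier in electronic energy above the minimum at the reactant end of the path at ωB97M-V/def2-TZVP//B3LYP-D3(BJ)/def2-SVP in the gas phase that comes to 29.2 kcal/mol.

Where does the new bond reach its midpoint? C7-N6 is half changed at 46% of the stretch of the path in which the bonds change.

And the stages? Along the path the bonds change in one stage.

Now we cross to the far side of the pass and look at the gap between C7 and N6 once more. At 97% of the stretch of the path in which the bonds change the electronic energy at B3LYP-D3(BJ)/def2-SVP in the gas phase is 14.0 kcal/mol above the minimum at the reactant end of the path, with C7-N6 at 1.58 Å (bond order 0.91). At 97% of that stretch the path is not yet at its end: the energy there lies 6.2 kcal/mol above the minimum at the product end of the path. The step carries a 7.8 kcal/mol reaction energy in electronic energy between the minima at the two ends of the path at B3LYP-D3(BJ)/def2-SVP in the gas phase. On the same geometries the more reliable ωB97M-V/def2-TZVP gives this step a reaction energy of -1.3 kcal/mol.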